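`[CH:5]#[N+:6][NH-:2].CC(=O)C1=CC(=O)[CH:3]=[CH:4]C1=O`

Two bonds have to be made here: C5-C4 and N2-C3. Nothing breaks outright as drawn. C4-C3 drops to a single bond and C5-N6 drops to a double bond. N6-N2 is drawn single on both sides, so the drawing says nothing on that bond.

The partners, for later me. `[CH:5]#[N+:6][NH-:2]` is a chain of three heavy atoms: C5 carries one hydrogen and is triply bonded to N6, which has a formal positive charge; N6 is singly bonded to N2, which carries one hydrogen and a formal negative charge. The other partner, `CC(=O)C1=CC(=O)[CH:3]=[CH:4]C1=O`, is a six-membered ring with two ring carbonyl groups and two ring double bonds. One of those double bonds bears an acetyl group and stays as it is in the drawing. The other is C4-C3, where each carbon carries one hydrogen and is bonded to a ring carbonyl carbon.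

In `CC(=O)C1=CC(=O)[C@H:3]2[NH:2][N:6]=[CH:5][C@H:4]2C1=O`, C3, C4, C5, N6 and N2 make a new five-membered ring, sharing C4-C3 with the six-membered ring. C5 keeps its hydrogen and N2 keeps its hydrogen, and neither nitrogen has a formal charge any more.

The step drawn here, read from left to right, is a 1,3-dipolar cycloaddition of a nitrile imine to an alkene.

Open points, written down so that I look for each one. How high is the climb from the complex? Where on the path does the transition state lie? How many stages does the path have? Do C5-C4 and N2-C3 change together or one after the other?

Conventions come next. What follows is electronic energy at B3LYP-D3(BJ)/def2-SVP in the gas phase wherever nothing else is named, with each barrier counted from the complex of the two partners. Also, the bond orders are of Wiberg's kind, in the IAO basis.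

Start at the top of the climb, and keep an eye on the two contacts that become the new bonds, C5-C4 and N2-C3. The reacting atoms at the transition state form a ring of five atoms. The transition state lies at 36% of the stretch of the path in which the bonds change. At 36% of the stretch of the path in which the bonds change the electronic energy at B3LYP-D3(BJ)/def2-SVP in the gas phase is 6.4 kcal/mol above the complex of the two partners, with C5-C4 at 2.28 Å (bond order 0.26), N2-C3 at 2.39 Å (0.21).

The climb comes out as a barrier in electronic energy above the complex of the two partners at B3LYP-D3(BJ)/def2-SVP in the gas phase that comes to 6.4 kcal/mol. Right beside it goes a barrier in electronic energy above the complex of the two partners at ωB97M-V/def2-TZVP//B3LYP-D3(BJ)/def2-SVP in the gas phase that comes to 7.8 kcal/mol.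

How far have the bond changes come at that spot? Judged by how far the bond changes have come, the transition state is early. As for stages, the path has a single stage.

Now the two new bonds along the stretch: where does each one reach the midpoint of its change? C5-C4 reaches half of its change at 51% of the stretch of the path in which the bonds change, and N2-C3 reaches half of its change at 61% of that stretch.

Next look at C5-C4 and N2-C3 again on the far side of the top, reading length and bond order side by side for each. At 76% of the stretch of the path in which the bonds change the electronic energy at B3LYP-D3(BJ)/def2-SVP in the gas phase is 19.0 kcal/mol below the complex of the two partners, with C5-C4 at 1.69 Å (bond order 0.84), N2-C3 at 1.97 Å (0.66). The point at 76% of that stretch is not the path's end: its energy stands 28.3 kcal/mol above the minimum at the product end of the path. The step comes with a reaction energy of -47.3 kcal/mol in electronic energy between the minima at the two ends of the path at B3LYP-D3(BJ)/def2-SVP in the gas phase.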